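Student: If somebody has only the two drawn structures to go on, how high a barrier and what kind of saddle point come out for this formyl shift, and what does the calculation say to each item?

Tutor: Let us begin with what the forecaster could see. It had the reactant `C[N:6](N[C:4](O)=[O:1])[CH:5]=O` and the product `C[N:6]1N[C:4]1(O)[O:1][CH:5]=O`, the list of bonds that change, the method and the medium. It saw no energy, no length, no bond order. From the drawings alone the bookkeeping is plain. N6 carries a methyl group, the formyl carbon C5 and the neighbouring nitrogen, which in turn is bonded to the acid carbon C4. In the product N6-C4 forms, and a ring of three atoms is closed by N6, the other nitrogen and C4. C5-O1 forms, which places the formyl group on oxygen. N6-C5 breaks. C4-O1 drops to a single bond. C4 ends up with four single bonds: to the hydroxyl group, to O1 and to the two nitrogens.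

Now the forecaster's line of thought. The forecaster reasoned that the amide bond at N6 is a strong, conjugated one and that giving it up would be costly. It reasoned that the small ring with two adjacent nitrogens would be the dearest part of the motion. The forecaster concluded that the product should lie high above the reactant. From that it inferred that the saddle point should look like the product, with the ring bond largely made and the amide bond substantially stretched. The forecaster expected both costs to be felt already at the saddle point, and it expected a barrier above that of ordinary cyclic shifts.

On to the calculation, geometry before energy. At the saddle point the reacting atoms N6, C4, O1 and C5 form a ring of four atoms, and the structure has a single imaginary frequency of 357i cm-1. For the ring-closing bond the optimised structure shows N6-C4 measuring 1.48 Å at the transition state, against N6-C4 measuring 1.42 Å at the product end of the path. The blind forecast of 1.90 Å for N6-C4 at the transition state came out 0.42 Å too long. The amide bond comes next: it starts with N6-C5 measuring 1.38 Å at the reactant end of the path, and the saddle point has N6-C5 measuring 1.73 Å at the transition state. On this distance, the forecast of 2.00 Å for N6-C5 came out 0.27 Å too long. The new bond to oxygen is found with C5-O1 measuring 1.75 Å.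

How far has each bond come? A word on definitions is needed here: the charges are IAO charges and the bond orders are of Wiberg's kind, in the IAO basis, at B3LYP-D3(BJ)/def2-SVP. By that count, N6-C4 stands at 80% of its change in bond order at the transition state, while C5-O1 stands at 43% of its change in bond order. For the breaking bond, N6-C5 stands at 53% of its change in bond order. Over the set, the three forming and breaking bonds have made 59% of their change in bond order on average. That brings us to the position of the saddle point on the path: the blind forecast that the transition state would be late does not hold: the saddle point is central. The motion across the top is a separate question. Of the stretching of the three forming and breaking bonds in the imaginary mode, C5-O1 makes up 62%, and of the stretching of the three forming and breaking bonds in the imaginary mode, N6-C4 makes up 5%.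

The energies close the account, and their convention has to be fixed beforehand: barriers are counted from the minimum at the reactant end of the path; unless something else is named they are given in electronic energy, in the gas phase, at ωB97M-V/def2-TZVP//B3LYP-D3(BJ)/def2-SVP. The two minima are separated by a reaction energy in electronic energy between the minima at the two ends of the path at ωB97M-V/def2-TZVP//B3LYP-D3(BJ)/def2-SVP in the gas phase that comes to 46.2 kcal/mol. The climb itself is a 77.4 kcal/mol barrier in electronic energy above the minimum at the reactant end of the path at ωB97M-V/def2-TZVP//B3LYP-D3(BJ)/def2-SVP in the gas phase. The blind forecast of 60.0 kcal/mol for the barrier in electronic energy above the minimum at the reactant end of the path at ωB97M-V/def2-TZVP//B3LYP-D3(BJ)/def2-SVP in the gas phase came out 17.4 kcal/mol too low.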